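Start with what sits at the reacting atoms. In `C[CH:2]=[N+:8]=[N-:7]` the diazo carbon C2 carries a methyl group and a hydrogen, and N7 is the terminal nitrogen. In `C[C:4](CO)=[CH2:3]` the alkene end C3 is an unsubstituted methylene, while C4 carries a methyl group and a hydroxymethyl group. The step as drawn is `C[CH:2]=[N+:8]=[N-:7].C[C:4](CO)=[CH2:3]>>C[C@@H:2]1[N:8]=[N:7][C@@:4](C)(CO)[CH2:3]1`. C2-C3 and N7-C4 are the two new bonds. C3-C4 drops to a single bond, and C2-N8 drops to a single bond too. A five-membered ring closes through C2, N8, N7, C4 and C3, and C4 becomes a quaternary carbon.

As drawn, from left to right, this step is a 1,3-dipolar cycloaddition of a diazo compound to an alkene.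

How hard should this be? The forecaster reasoned that an unactivated alkene should leave a fairly wide orbital gap with the diazo compound. The forecaster expected the new quaternary centre at C4 to cost something at the saddle point. The substitution on the diazo carbon should raise the barrier somewhat as well. For the whole step, the forecaster reasoned that two strong new sigma bonds and a quenched charge separation should make it very favourable. It also expected the loss of the alkene's alkyl stabilisation and the new quaternary carbon to trim that gain.

Here the level is ωB97M-V/def2-TZVP//B3LYP-D3(BJ)/def2-SVP in the gas phase, energies are told in electronic energy and a barrier is measured from the separated molecules, save where something else is named. On that footing the calculation finds a 14.1 kcal/mol barrier at ωB97M-V/def2-TZVP//B3LYP-D3(BJ)/def2-SVP in the gas phase, in electronic energy, above the separated molecules. The blind forecast of 18.0 kcal/mol for the barrier in electronic energy above the separated molecules at ωB97M-V/def2-TZVP//B3LYP-D3(BJ)/def2-SVP in the gas phase turned out 3.9 kcal/mol too high.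

That is one barrier among several for the same saddle point. Zero-point energy brings a 15.7 kcal/mol barrier at ωB97M-V/def2-TZVP//B3LYP-D3(BJ)/def2-SVP in the gas phase, in electronic energy with zero-point energy, above the separated molecules. Enthalpy gives a 15.0 kcal/mol barrier at ωB97M-V/def2-TZVP//B3LYP-D3(BJ)/def2-SVP in the gas phase, in enthalpy, above the separated molecules.

The barrier that a rate depends on is the gap between the saddle point and the starting molecules once thermal motion is counted in. The harmonic treatment gives a 28.5 kcal/mol barrier at ωB97M-V/def2-TZVP//B3LYP-D3(BJ)/def2-SVP in the gas phase, in free energy (harmonic, 1 atm), above the separated molecules. Low modes after Grimme give a 28.7 kcal/mol barrier at ωB97M-V/def2-TZVP//B3LYP-D3(BJ)/def2-SVP in the gas phase, in free energy (low modes after Grimme, 1 atm), above the separated molecules. A change of standard state brings a 26.6 kcal/mol barrier at ωB97M-V/def2-TZVP//B3LYP-D3(BJ)/def2-SVP in the gas phase, in free energy (harmonic, 1 M), above the separated molecules, and with the low modes treated after Grimme a 26.8 kcal/mol barrier at ωB97M-V/def2-TZVP//B3LYP-D3(BJ)/def2-SVP in the gas phase, in free energy (low modes after Grimme, 1 M), above the separated molecules.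

Now the same saddle point again, with the geometries kept and the method changed. On the geometries optimised at B3LYP-D3(BJ)/def2-SVP, the saddle point's and those of the minima on both sides, the barrier in electronic energy above the separated molecules in the gas phase comes to 10.9 kcal/mol at B3LYP-D3(BJ)/def2-SVP, 16.4 kcal/mol at B3LYP/6-31G(d), 12.1 kcal/mol at M06-2X/6-31G(d), 10.5 kcal/mol at PBE0-D3(BJ)/def2-SVP and 14.1 kcal/mol at ωB97M-V/def2-TZVP. Taken one at a time, from B3LYP-D3(BJ)/def2-SVP to B3LYP/6-31G(d)//B3LYP-D3(BJ)/def2-SVP the barrier, counted from the separated molecules, rises by 5.5 kcal/mol; both barriers are in electronic energy in the gas phase. Then, from B3LYP-D3(BJ)/def2-SVP to M06-2X/6-31G(d)//B3LYP-D3(BJ)/def2-SVP the barrier, counted from the separated molecules, rises by 1.2 kcal/mol; both barriers are in electronic energy in the gas phase. And for the third comparison, from B3LYP-D3(BJ)/def2-SVP to PBE0-D3(BJ)/def2-SVP//B3LYP-D3(BJ)/def2-SVP the barrier, counted from the separated molecules, moves by 0.4 kcal/mol: the two values count as about the same; both barriers are in electronic energy in the gas phase.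

The step ends in the ring product. The path carries a -38.5 kcal/mol reaction energy at ωB97M-V/def2-TZVP//B3LYP-D3(BJ)/def2-SVP in the gas phase, in electronic energy, between the minima at the two ends of the path. It also carries a -31.4 kcal/mol reaction energy at B3LYP-D3(BJ)/def2-SVP in the gas phase, in electronic energy, between the minima at the two ends of the path. The calculation adds a -45.2 kcal/mol reaction energy at ωB97M-V/def2-TZVP//B3LYP-D3(BJ)/def2-SVP in the gas phase, in electronic energy, between the separate, relaxed molecules of the two sides. The blind forecast of -37.0 kcal/mol for the reaction energy in electronic energy between the separate, relaxed molecules of the two sides at ωB97M-V/def2-TZVP//B3LYP-D3(BJ)/def2-SVP in the gas phase turned out 8.2 kcal/mol too high.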